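Both paths start from the same two molecules, the sulfonyl azide `CS(=O)(=O)[N:2]=[N+:8]=[N-:3]` and the alkyne `C[C:1]#[C:7]CO`. The ends of each molecule are the place to look. In the azide, N2 carries the methanesulfonyl group, N8 is the middle nitrogen and N3 is the bare end of the chain. In the alkyne, C1 carries the methyl group and C7 carries the hydroxymethyl group. Whichever way the two meet, the same five atoms end up in one ring: N2, N8, N3, C7 and C1. The three nitrogens stay joined in a row, C1 stays joined to C7, and two new bonds to carbon close the ring. Each product is a triazole with the sulfonyl group on N2, the methyl group on one ring carbon and the hydroxymethyl group on the other.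

The choice lies in which nitrogen meets which carbon. Path 1 is drawn as `CS(=O)(=O)[N:2]=[N+:8]=[N-:3].C[C:1]#[C:7]CO>>CS(=O)(=O)[n:2]1[n:8][n:3][c:7](CO)[c:1]1C`. Here N2-C1 forms and N3-C7 forms. In the product `C[c:1]1[c:7](CO)[n:3][n:8][n:2]1S(C)(=O)=O` the carbon with the methyl group stands next to N2. Path 2 is drawn as `CS(=O)(=O)[N:2]=[N+:8]=[N-:3].C[C:1]#[C:7]CO>>CS(=O)(=O)[n:2]1[n:8][n:3][c:1](C)[c:7]1CO`. Here N2-C7 forms and N3-C1 forms. In the product `C[c:1]1[n:3][n:8][n:2](S(C)(=O)=O)[c:7]1CO` the carbon with the hydroxymethyl group stands next to N2.

A chemist planning this reaction wants to know a few things about the two isomers. How far have the two new bonds come at each transition state? How high is each barrier? Which path has the smaller one, and by how much? And where do the two transition states differ?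

Take the transition states one at a time. For what comes below, by bond order is meant the Wiberg bond order in the IAO basis, by charge the IAO charge, at B3LYP-D3(BJ)/def2-SVP. The saddle point of path 1 has the reacting atoms in a ring of five atoms, and N3-C7 at the transition state of path 1, 2.12 Å, is shorter than N2-C1, 2.31 Å. The saddle point of path 2 has a ring of five reacting atoms as well, and N2-C7 at the transition state of path 2, 2.29 Å, is longer than N3-C1, 2.13 Å. As for the place of these structures on the path, the transition state is early in both paths.

With both geometries in view, the question of height comes next. Energies are given in electronic energy at ωB97M-V/def2-TZVP//B3LYP-D3(BJ)/def2-SVP in the gas phase and a barrier is counted from the separated molecules, unless something else is named. From path 2 to path 1 the barrier in electronic energy above the separated molecules at ωB97M-V/def2-TZVP//B3LYP-D3(BJ)/def2-SVP in the gas phase goes up by 3.1 kcal/mol, from 15.3 kcal/mol to 18.4 kcal/mol. With the two barriers set side by side, path 2 is favoured over path 1, of the paths computed.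

What separates the two transition states? Start at N2, the nitrogen with the sulfonyl group, and compare the two structures. The charge on N2 at the transition state of path 2, -0.48 e, and that at the transition state of path 1, -0.48 e, are about the same. Then come the other three atoms of the new bonds. Path 1 carries -0.13 e on N3 at the transition state of path 1, 0.03 e on C1 and -0.08 e on C7. Path 2 carries -0.11 e on N3 at the transition state of path 2, -0.02 e on C7 and -0.04 e on C1.

The two products can be compared as well. The reaction energy in electronic energy between the separate, relaxed molecules of the two sides at ωB97M-V/def2-TZVP//B3LYP-D3(BJ)/def2-SVP in the gas phase on path 2, -67.5 kcal/mol, is lower than that on path 1, -66.3 kcal/mol. Taken with the method behind the geometries, the barrier in electronic energy above the separated molecules at B3LYP-D3(BJ)/def2-SVP in the gas phase on path 1, 11.3 kcal/mol, is higher than that on path 2, 6.1 kcal/mol.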